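`C[Si](C)(C)C[CH2:5][CH2:4][O:7][C:6](C)=[O:9]>>C[C:6]([OH:9])=[O:7].C[Si](C)(C)C[CH:5]=[CH2:4]`

`C[C:6](=[O:9])[O:7][CH2:4][CH2:5]c1ncco1>>C[C:6]([OH:9])=[O:7].c1coc([CH:5]=[CH2:4])n1`

The two reactions drawn here belong to one class: read from left to right, each is an ester pyrolysis (syn elimination of an acid from a carboxylic or carbonic ester).

The single change between the two structures sits on C5: the (trimethylsilyl)methyl member carries a methylene bearing a trimethylsilyl group there, and the oxazol-2-yl member carries an oxazole ring, bonded through the ring carbon that lies between nitrogen and oxygen. The rest of the two molecules is the same acetate ester. C4 is the methylene bonded to the ester oxygen O7, C5 is the next carbon along and holds the hydrogen H5, C6 is the acetyl carbon, and O9 is its carbonyl oxygen. In both members H5-O9 forms, while H5-C5 and C4-O7 break, and the reacting atoms C5, H5, O9, C6, O7 and C4 form a ring of six atoms at the transition state. C5-C4 rises to a double bond, O7-C6 rises to a double bond, and C6-O9 drops to a single bond. The changed group stands directly on C5, the carbon whose bond to H5 breaks. Both reactions give acetic acid. The alkene beside it is allyltrimethylsilane from the (trimethylsilyl)methyl member, and the oxazole with a vinyl group on that same ring carbon from the oxazol-2-yl member.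

One set of geometries, from B3LYP-D3(BJ)/def2-SVP, serves both levels; the kind of energy and the medium stay the same throughout: electronic energy, in the gas phase; either member's barrier starts from the reactant at its lowest located minimum; a gap is called only where it is larger than 1.0 kcal/mol.

The (trimethylsilyl)methyl member comes to a barrier of 48.9 kcal/mol at B3LYP-D3(BJ)/def2-SVP, the oxazol-2-yl member to one of 42.9 kcal/mol; the gap is 6.0 kcal/mol, and the lower barrier is the oxazol-2-yl member's.

The (trimethylsilyl)methyl member's barrier stands at 52.5 kcal/mol and the oxazol-2-yl member's at 46.5 kcal/mol at ωB97M-V/def2-TZVP; the gap is 6.0 kcal/mol, and the lower barrier is the oxazol-2-yl member's.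

The barriers move by +3.6 kcal/mol for the (trimethylsilyl)methyl member and by +3.6 kcal/mol for the oxazol-2-yl member between B3LYP-D3(BJ)/def2-SVP and ωB97M-V/def2-TZVP; the gap, the oxazol-2-yl member's barrier less the (trimethylsilyl)methyl member's, stays at -6.0 kcal/mol: unchanged to the tenth.

For the 193 pairs counted in this class, which 208 reactions make up, a gap moves by 0.6 kcal/mol in the median where a barrier moves by 5.0 kcal/mol (sizes alone), and by 1.2 kcal/mol or less in eight pairs of ten; the order that is called at B3LYP-D3(BJ)/def2-SVP, in 137 pairs, stands at ωB97M-V/def2-TZVP in 124, is turned round in none and is too close to call in 13; this pair is among those counted.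

Turning to a further pair of the class, take the gap at B3LYP-D3(BJ)/def2-SVP as the estimate of the gap at ωB97M-V/def2-TZVP, usually to within 1.2 kcal/mol; against a gap's 0.6 kcal/mol, a barrier's own median move is 5.0 kcal/mol: twice as much or more; these numbers leave aside how near either level comes to the truth.

For this pair the gap's move is 0.0 kcal/mol: within the 1.2 kcal/mol that covers eight cases of ten; the pair's order holds: the oxazol-2-yl member has the lower barrier at B3LYP-D3(BJ)/def2-SVP and at ωB97M-V/def2-TZVP.

How often such an estimate holds was counted on some computed cases of the class; for further cases it may hold less often.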